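Two bonds have to be made to get across `C=C[N:7]=[N+:3]=[N-:6].C[C:9](C)=[CH:8]C1CCC1>>C=C[N:7]1[N:3]=[N:6][C:9](C)(C)[C@@H:8]1C1CCC1`: N7-C8 forms at one end of the azide, N6-C9 forms at the other. No atom leaves either molecule. N7-N3 drops to a single bond. C8-C9 drops to a single bond. C8 carries the cyclobutane ring and its hydrogen, C9 carries the two methyl groups, and N7 keeps its vinyl group. So N7, N3, N6, C9 and C8 close into a ring of five atoms in the product. As drawn, from left to right, this step is a 1,3-dipolar cycloaddition of an azide to an alkene.

That much can be read straight off the drawing by anyone planning to make this ring. The energies cannot. The saddle point, where the reacting atoms form a ring of five atoms, and the minima on both sides were optimised at B3LYP-D3(BJ)/def2-SVP, and every other level here is a single point on those structures. How high is the barrier at each level? How far apart do the numbers stand from one level to the next?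

Unless the sentence names something else, read every energy as electronic energy at B3LYP-D3(BJ)/def2-SVP in the gas phase and every barrier as measured from the separated molecules. For the level that supplied the structures, the calculation gives a barrier of 13.2 kcal/mol at B3LYP-D3(BJ)/def2-SVP in the gas phase, in electronic energy, above the separated molecules. The first single point on those structures brings a barrier of 17.8 kcal/mol at M06-2X/6-31G(d)//B3LYP-D3(BJ)/def2-SVP in the gas phase, in electronic energy, above the separated molecules. The same functional with a different basis set brings a barrier of 22.9 kcal/mol at M06-2X/def2-TZVP//B3LYP-D3(BJ)/def2-SVP in the gas phase, in electronic energy, above the separated molecules. A different functional on that basis set brings a barrier of 17.3 kcal/mol at PBE0-D3(BJ)/def2-TZVP//B3LYP-D3(BJ)/def2-SVP in the gas phase, in electronic energy, above the separated molecules.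

Anyone weighing up a step also asks about its two ends, so the minima get the same treatment, in the same order. The level of the structures has a reaction energy of -28.8 kcal/mol at B3LYP-D3(BJ)/def2-SVP in the gas phase, in electronic energy, between the separate, relaxed molecules of the two sides. Next in line stands a reaction energy of -36.6 kcal/mol at M06-2X/6-31G(d)//B3LYP-D3(BJ)/def2-SVP in the gas phase, in electronic energy, between the separate, relaxed molecules of the two sides. The second single point has a reaction energy of -29.5 kcal/mol at M06-2X/def2-TZVP//B3LYP-D3(BJ)/def2-SVP in the gas phase, in electronic energy, between the separate, relaxed molecules of the two sides. The third has a reaction energy of -30.9 kcal/mol at PBE0-D3(BJ)/def2-TZVP//B3LYP-D3(BJ)/def2-SVP in the gas phase, in electronic energy, between the separate, relaxed molecules of the two sides.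

Back to the saddle point: how far does each single point stand from the barrier at the geometry's own level? Taking the first of them, with B3LYP-D3(BJ)/def2-SVP as the reference, M06-2X/6-31G(d)//B3LYP-D3(BJ)/def2-SVP gives a barrier, counted from the separated molecules, that is 4.6 kcal/mol higher, in electronic energy in the gas phase. For the second, with B3LYP-D3(BJ)/def2-SVP as the reference, M06-2X/def2-TZVP//B3LYP-D3(BJ)/def2-SVP gives a barrier, counted from the separated molecules, that is 9.7 kcal/mol higher, in electronic energy in the gas phase. And for the third, with B3LYP-D3(BJ)/def2-SVP as the reference, PBE0-D3(BJ)/def2-TZVP//B3LYP-D3(BJ)/def2-SVP gives a barrier, counted from the separated molecules, that is 4.1 kcal/mol higher, in electronic energy in the gas phase.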